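`C[C@@:1]1(c2ccc([N+](=O)[O-])cc2)[CH:4]=[CH:6][O:8]1`

The case turns on four bonds: O8-C1 breaks, O8-C6 rises to a double bond, C4-C1 rises to a double bond, and C6-C4 drops to a single bond, all in the same step. No bond forms between atoms that are unconnected in the reactant; every change lies among the atoms of one ring.

The reactant, `C[C@@]1(c2ccc([N+](=O)[O-])cc2)C=CO1`, is a four-membered ring of three carbons and one oxygen, with one double bond in the ring. In the labelled form, `C[C@@:1]1(c2ccc([N+](=O)[O-])cc2)[CH:4]=[CH:6][O:8]1`, the ring runs from C1 to C4, on to C6, on to O8 and back to C1. C4 and C6 are the two alkene carbons, and each carries one hydrogen. O8 is the ring oxygen, bonded to C1 and C6. C1 is the saturated ring carbon, and its four different substituents are O8, C4, a methyl group and a para-nitrophenyl group. It is the one stereocentre of the reactant. The two groups on C1 are the only substituents of the ring apart from the hydrogens.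

The product, `C/C(=C/C=O)c1ccc([N+](=O)[O-])cc1`, is an open chain: an aldehyde with a carbon-carbon double bond next to its carbonyl group. In the labelled form, `C/[C:1](c1ccc([N+](=O)[O-])cc1)=[CH:4]/[CH:6]=[O:8]`, C6, its hydrogen and O8 make up the aldehyde group, and C4, with its hydrogen, links the aldehyde carbon to C1. C1 still bears the methyl group and the para-nitrophenyl group, with the nitro group para to C1 on its benzene ring. The stereocentre has given way to a stereogenic double bond, drawn with the para-nitrophenyl group on the same side as C6 and the methyl group on the opposite side. Reactant and product are isomers, with the same atoms in both.

As drawn, this reaction is a four-electron ring opening of a 2H-oxete; a card of that class is counted over 30 such reactions that we have computed ourselves, each with a path that joins its two ends; all of them are computed here along the path that forms the new stereogenic double bond in the (Z) form, and have an aryl or hetaryl group as their varied group. Energies are electronic energies at ωB97M-V/def2-TZVP//B3LYP-D3(BJ)/def2-SVP in the gas phase; a barrier counts from the minimum at the reactant end of the path. Eight of ten barriers of the card lie between 26.4 kcal/mol and 31.3 kcal/mol; the median is 29.4 kcal/mol. With each member left out in turn, the median of the others misses its barrier by 1.8 kcal/mol on the mean and comes within two kcal/mol for 53% of them. The card's estimate for this reaction, made without it, comes to 29.5 kcal/mol. The calculation gives a barrier of 26.9 kcal/mol. Against the card's middle eight tenths this barrier lies inside the span. The estimate missed by 2.6 kcal/mol, too high; that is larger than the card's mean error of 1.8 kcal/mol. At the saddle point, for O8-C1 eight of ten of the card's reactions have 2.04 Å to 2.08 Å, the card estimates 2.06 Å, and the calculation gives 2.06 Å. The saddle point is central, judged by how far the bond changes have come.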